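The bonds to be made can be read off `[CH:3]#[N+:6][CH2-:5].Fc1c(F)c(F)c([C:9]#[CH:1])c(F)c1F>>Fc1c(F)c(F)c([C:9]2=[CH:1][CH2:5][N:6]=[CH:3]2)c(F)c1F`: C3-C9 and C5-C1 are new, and none is broken.

As drawn, from left to right, this step is a 1,3-dipolar cycloaddition of a nitrile ylide to an alkyne.

What is the first molecule? The nitrile ylide `[CH:3]#[N+:6][CH2-:5]` is a chain of three heavy atoms: C3, N6 and C5. C3 carries one hydrogen and is joined to N6 by a triple bond. N6 carries no hydrogen and bears the formal positive charge. C5 is a methylene end, with two hydrogens and the formal negative charge, and a single bond joins it to N6.

What is the second molecule? The alkyne `Fc1c(F)c(F)c([C:9]#[CH:1])c(F)c1F` has its triple bond between C9 and C1. C1 is the terminal carbon and carries one hydrogen. C9 carries a pentafluorophenyl group, a six-membered carbon ring with a fluorine on each of the five positions beyond the point of attachment. Two of these fluorines stand on the ring carbons right beside that point.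

Which end meets which? C3, the ylide carbon with one hydrogen, bonds to C9, the alkyne carbon with the aryl group. C5, the methylene end, bonds to C1, the alkyne carbon with the hydrogen. So both ends of the three-atom chain are joined to the two ends of the triple bond.

What stands at the end? The product `Fc1c(F)c(F)c([C:9]2=[CH:1][CH2:5][N:6]=[CH:3]2)c(F)c1F` holds a new five-membered ring of C9, C1, C5, N6 and C3, in which C9-C1 is a double bond, N6 is doubly bound to C3, and neither formal charge remains. C9 still bears the pentafluorophenyl group, C1 and C3 bear one hydrogen each, and C5 bears two.

B3LYP-D3(BJ)/def2-SVP, gas phase, for energies, geometries and harmonic frequencies alike; in this class two molecules meet at the saddle point, and both barriers count from the separated molecules. Vibrations keep half a quantum each even at absolute zero: the zero-point energy; its change on the way to the saddle point goes into the barrier. In electronic energy 4.2 kcal/mol, with zero-point energy 5.2 kcal/mol: this reaction's correction comes to +1.0 kcal/mol. In the 31 reactions counted for this class the median correction is +0.7 kcal/mol, four in five from +0.4 kcal/mol to +1.1 kcal/mol. Among these reactions a correction of +0.7 kcal/mol brought the electronic barrier to the one with zero-point energy, within a margin of 0.4 kcal/mol, in at least four cases in five. 4.2 kcal/mol plus 0.7 kcal/mol makes 4.9 kcal/mol; computed: 5.2 kcal/mol; the gap, 0.3 kcal/mol, lies inside the margin.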